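`Fc1cc(F)cc(/[CH:10]=[CH:1]/[CH:3]=[CH:8]\[CH:2]=[CH:11]/[CH:6]=[CH2:9])c1`

Exam question: how high is the barrier of the step below, and which choices in the counting does that height depend on?

The bond to be made is C9-C10 in `Fc1cc(F)cc(/[CH:10]=[CH:1]/[CH:3]=[CH:8]\[CH:2]=[CH:11]/[CH:6]=[CH2:9])c1>>Fc1cc(F)cc([C@@H:10]2[CH2:9]\[CH:6]=[CH:11]/[CH:2]=[CH:8]\[CH:3]=[CH:1]/2)c1`: C9, the methylene end of the chain, joins C10, the carbon that carries the difluorophenyl ring. Each of C9-C6, C11-C2, C8-C3 and C1-C10 drops to a single bond. Each of C6-C11, C2-C8 and C3-C1 rises to a double bond. The product is a ring of eight carbon atoms with the difluorophenyl group on one of them. As drawn, from left to right, this step is an 8 pi electrocyclic ring closure of an octatetraene. The barrier is counted from the lowest conformer of the tetraene; the reactant end of the computed path is a coiled form of the chain that lies above that conformer, so a height counted from that end is smaller and is not the barrier of the reaction.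

How high does the saddle point stand? How does that height move from one kind of energy to the next? From which point is it counted?

What follows is electronic energy at ωB97M-V/def2-TZVP on geometries from B3LYP-D3(BJ)/def2-SVP in the gas phase, with each barrier counted from the reactant at its lowest located minimum, wherever nothing else is named. In the calculation, bare electronic energy gives a barrier that comes to 15.9 kcal/mol above the reactant at its lowest located minimum, in electronic energy at ωB97M-V/def2-TZVP//B3LYP-D3(BJ)/def2-SVP in the gas phase. Zero-point energy comes in next, with a barrier that comes to 16.6 kcal/mol above the reactant at its lowest located minimum, in electronic energy with zero-point energy at ωB97M-V/def2-TZVP//B3LYP-D3(BJ)/def2-SVP in the gas phase. The enthalpy of activation is the enthalpy of the transition state minus the enthalpy of the reactant. For this step the calculation has a barrier that comes to 15.6 kcal/mol above the reactant at its lowest located minimum, in enthalpy at ωB97M-V/def2-TZVP//B3LYP-D3(BJ)/def2-SVP in the gas phase. Free energy comes next, with a barrier that comes to 18.7 kcal/mol above the reactant at its lowest located minimum, in free energy (harmonic, 1 atm) at ωB97M-V/def2-TZVP//B3LYP-D3(BJ)/def2-SVP in the gas phase. With the low modes treated after Grimme, the free energy shows a barrier that comes to 18.1 kcal/mol above the reactant at its lowest located minimum, in free energy (low modes after Grimme, 1 atm) at ωB97M-V/def2-TZVP//B3LYP-D3(BJ)/def2-SVP in the gas phase. The standard state is the last thing to vary, and the harmonic treatment then has a barrier that comes to 18.7 kcal/mol above the reactant at its lowest located minimum, in free energy (harmonic, 1 M) at ωB97M-V/def2-TZVP//B3LYP-D3(BJ)/def2-SVP in the gas phase. The Grimme treatment has a barrier that comes to 18.1 kcal/mol above the reactant at its lowest located minimum, in free energy (low modes after Grimme, 1 M) at ωB97M-V/def2-TZVP//B3LYP-D3(BJ)/def2-SVP in the gas phase.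

The same comparison can be drawn against the electronic energy of the functional used for the geometries. The barrier, counted from the reactant at its lowest located minimum, moves by 0.3 kcal/mol when enthalpy takes the place of electronic energy at B3LYP-D3(BJ)/def2-SVP in the gas phase: the two values count as about the same. The barrier, counted from the reactant at its lowest located minimum, rises by 2.8 kcal/mol when free energy (harmonic, 1 atm) takes the place of electronic energy at B3LYP-D3(BJ)/def2-SVP in the gas phase.

From where is the barrier counted? This step starts from one molecule, and the two starting points in play are the lowest conformer of the tetraene and the minimum at the reactant end of the path. The same saddle point has a barrier that comes to 5.5 kcal/mol above the minimum at the reactant end of the path, in electronic energy at ωB97M-V/def2-TZVP//B3LYP-D3(BJ)/def2-SVP in the gas phase.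

Where does the step lead? The step has a reaction energy that comes to -21.5 kcal/mol between the minima at the two ends of the path, in electronic energy at ωB97M-V/def2-TZVP//B3LYP-D3(BJ)/def2-SVP in the gas phase. The functional used for the geometries gives a reaction energy that comes to -15.0 kcal/mol between the minima at the two ends of the path, in electronic energy at B3LYP-D3(BJ)/def2-SVP in the gas phase.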